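`C/[N:5]=[N+:8](\C)[N-:4]C(=O)C(F)(F)F.Cl[C:1]#[CH:9]>>C[N:5]1[N:8](C)[N:4](C(=O)C(F)(F)F)[C:1](Cl)=[CH:9]1`

`C/[N:5]=[N+:8](\C)[N-:4]C1CC1.Cl[C:1]#[CH:9]>>C[N:5]1[N:8](C)[N:4](C2CC2)[C:1](Cl)=[CH:9]1`

The two reactions shown share their class: either one, taken from left to right as drawn, is a 1,3-dipolar cycloaddition of an azimine to an alkyne.

Both reactions share the same alkyne, with chlorine on C1 and hydrogen on C9, and the same chain of three nitrogens on the left-hand side: N5 carries a methyl group and a double bond to N8, N8 carries a methyl group and the positive charge, and N4 carries the negative charge. On the right-hand side of each reaction stands one molecule, a ring of five atoms running N5, N8, N4, C1, C9, with those formal charges gone. Two bonds form in both: N5-C9 and N4-C1. The double bond N5-N8 drops to a single bond, and the triple bond C9-C1 drops to a double bond. One group differs. The trifluoroacetyl member has a trifluoroacetyl group on N4, bonded through its carbonyl carbon; the cyclopropyl member has a cyclopropyl group on N4, bonded through a carbon of its three-membered ring. On each side that group stands directly on N4, an atom that takes part in a new bond, and on the right-hand side N4 is the ring neighbour of C1, the carbon bearing chlorine. The three fluorines of the trifluoroacetyl group lie further off, on the carbon beyond the carbonyl.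

For both members the reaction energy is taken between the separate, relaxed molecules of the two sides, right-hand side less left-hand side; the same structures, those optimised at B3LYP-D3(BJ)/def2-SVP, are used at both levels; neither the kind of energy nor the medium changes: each number is an electronic reaction energy in the gas phase; a difference of 1.0 kcal/mol or less is too close to call; above that, the lower reaction energy is the more negative or less positive one.

At B3LYP-D3(BJ)/def2-SVP, -65.7 kcal/mol is computed as the reaction energy of the trifluoroacetyl member, -61.2 kcal/mol as that of the cyclopropyl member, so that the trifluoroacetyl member lies 4.5 kcal/mol lower.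

Taken at ωB97M-V/def2-TZVP, the reaction energy is -63.2 kcal/mol in the trifluoroacetyl member's case and -61.5 kcal/mol in the cyclopropyl member's, so that the trifluoroacetyl member lies 1.7 kcal/mol lower.

The cyclopropyl member's reaction energy less the trifluoroacetyl member's equals the energy of an exchange on paper, in which the cyclopropyl member's reaction runs forwards and the trifluoroacetyl member's backwards.

The step from B3LYP-D3(BJ)/def2-SVP to ωB97M-V/def2-TZVP changes the reaction energy of the trifluoroacetyl member by +2.5 kcal/mol and that of the cyclopropyl member by -0.3 kcal/mol: the difference goes from +4.5 kcal/mol to +1.7 kcal/mol, a change of 2.8 kcal/mol.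

For this class the count runs over 570 pairs, which draw on 377 reactions: the median sizes are 1.6 kcal/mol for the shift of a reaction energy and 1.1 kcal/mol for the change of a difference; in eight pairs out of ten the change stays at 2.0 kcal/mol or less; a lower member is named at B3LYP-D3(BJ)/def2-SVP in 447 pairs; at ωB97M-V/def2-TZVP that member stays lower in 417, gives way in 1, and the call is too close in 29; this pair was itself counted.

For one more pair from the class, estimate the difference at ωB97M-V/def2-TZVP by the one at B3LYP-D3(BJ)/def2-SVP; eight times out of ten the two lie within 2.0 kcal/mol; of the 447 ranked pairs the ranking survives in 417; the 1.1 kcal/mol of a difference compares with 1.6 kcal/mol for a reaction energy on its own: larger, though not double; what is measured is the change of level, not the error of either level.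

For this pair the rule is off by 2.8 kcal/mol, a miss outside the 2.0 kcal/mol that covers eight pairs in ten; the ranking is the same both times: the trifluoroacetyl member lies lower at B3LYP-D3(BJ)/def2-SVP and at ωB97M-V/def2-TZVP.

How often such an estimate holds was counted on some computed cases of the class; for further cases it may hold less often.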